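Put yourself in the forecaster's seat, with nothing but two drawn molecules before you. The forecaster thought at once of a dipole closing onto a double bond. Before we follow that thought, let us fix the names: partner A is `[CH:8]#[N+:5][CH2-:4]`, which bears C4, N5 and C8, and partner B is `[CH2:7]=[C:2](C)NC(C)=O`, which bears C2 and C7. The product `CC(=O)N[C@@:2]1(C)[CH:8]=[N:5][CH2:4][CH2:7]1` holds a five-membered ring. You can read the changes off the drawings. C8-C2 forms, and C4-C7 forms. Nothing else is needed to close the ring.

How did the reasoning go from there? The forecaster reasoned that the nitrogen on C2 pushes electron density onto C7. It thought of C4 as the electron-rich end of the dipole as well, which is probably mistaken: despite the formal charge on C4, the nucleophilic end of this nitrile ylide is usually taken to be C8. From its view of C4, the forecaster concluded that this orientation pairs like with like, and that such a mismatch should raise the barrier. The forecaster argued that C2 already carries a methyl group and an acetamido group and would become a fully substituted carbon, which should raise the barrier again. Against that, the forecaster judged the dipole to be a high-energy and reactive species, so the barrier was expected to stay within bounds. It also expected a cost for locking two partners of a complex into one transition state.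

What about the geometry? The forecaster pictured C7 as exposed, so C4-C7 was expected to be the shorter of the two new contacts. The approach of C8 to C2 was expected to be the longer one. And the position on the path? The forecaster reasoned that a reactive dipole and a strongly exothermic step should keep the transition state from being late. With both contacts still long and the dipole already bent, it guessed a central one.

Now to the calculation, and you start with the geometry of the saddle point. The optimised structure has a C8-C2 distance of 2.48 Å at the transition state. On this contact, the forecast of 2.45 Å for C8-C2 came out 0.03 Å too short, which counts as a hit. Which value goes with the other contact? The same structure shows a C4-C7 distance of 2.31 Å. The forecast of 2.25 Å for C4-C7 came out 0.06 Å too short, which counts as a hit. For scale, the ring once closed has a C8-C2 distance of 1.53 Å at the product end of the path and a C4-C7 distance of 1.55 Å. The vibration that carries the system across the saddle point is a single imaginary frequency of 462i cm-1.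

Next you need an energy, and with it a convention: unless something else is named, an energy here is a free energy (low modes after Grimme, 1 M) at PBE0-D3(BJ)/def2-TZVP on geometries from B3LYP-D3(BJ)/def2-SVP in the gas phase, and a barrier is counted from the complex of the two partners. You can take the saddle point apart into its two bent partners. Bending them costs something, and the electronic distortion energy of partner A at B3LYP-D3(BJ)/def2-SVP in the gas phase, 13.4 kcal/mol, is larger than that of partner B, 8.0 kcal/mol. What comes back when the bent partners meet? The computed answer is an electronic interaction energy of -14.4 kcal/mol between the two distorted partners at the transition state at B3LYP-D3(BJ)/def2-SVP in the gas phase. Counted this way you arrive at a barrier of 6.9 kcal/mol in electronic energy above the separated molecules at B3LYP-D3(BJ)/def2-SVP in the gas phase. The quantity that was asked for is a different one, and the calculation finds a barrier of 16.2 kcal/mol in free energy (low modes after Grimme, 1 M) above the complex of the two partners at PBE0-D3(BJ)/def2-TZVP//B3LYP-D3(BJ)/def2-SVP in the gas phase. As for the height of the climb, the blind forecast of 22.0 kcal/mol for the barrier in free energy (low modes after Grimme, 1 M) above the complex of the two partners at PBE0-D3(BJ)/def2-TZVP//B3LYP-D3(BJ)/def2-SVP in the gas phase came out 5.8 kcal/mol too high. Beyond the saddle point the ring closes with a reaction energy in free energy (low modes after Grimme, 1 M) between the minima at the two ends of the path at PBE0-D3(BJ)/def2-TZVP//B3LYP-D3(BJ)/def2-SVP in the gas phase that comes to -58.3 kcal/mol.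

One question is left for you: how far have the bonds come at the saddle point? A word on the yardstick: charges are IAO charges and bond orders are Wiberg bond orders in the IAO basis, at B3LYP-D3(BJ)/def2-SVP. For the two new bonds, C8-C2 stands at 23% of its change in bond order at the transition state, and C4-C7 stands at 30% of its change in bond order. On average the two forming bonds stand at 26% of their change in bond order. The double bond of partner B appears as C2-C7 with a bond order of 1.58. Regarding the place of the saddle point along the path, the blind forecast that the transition state would be central does not hold: this is an early transition state.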